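`FC(F)[C:5]#[N+:7][N-:1][CH:2]=[CH2:9]`

The difluoromethyl group stands on C5, the carbon of the triple bond to N7. N7 carries the formal positive charge and its neighbour N1 the formal negative charge. N1 bears a vinyl group, attached through C2, with C9 as the methylene end. The reaction as drawn is `FC(F)[C:5]#[N+:7][N-:1][CH:2]=[CH2:9]>>FC(F)[C:5]1=[N:7][N:1]=[CH:2][CH2:9]1`. As drawn, from left to right, this step is a 1,5-electrocyclisation of an N-vinyl nitrile imine. The new bond C5-C9 forms in this step. C2-C9 drops to a single bond, C5-N7 drops to a double bond, and N1-C2 rises to a double bond. The product carries a five-membered ring.

How high is the saddle point on the way to this ring? How far does the figure depend on the kind of energy quoted, and on the point from which the count begins?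

What follows is electronic energy at ωB97M-V/def2-TZVP on geometries from B3LYP-D3(BJ)/def2-SVP in the gas phase wherever nothing else is named, with each barrier counted from the reactant at its lowest located minimum. On that footing the step has a barrier of 13.1 kcal/mol in electronic energy above the reactant at its lowest located minimum at ωB97M-V/def2-TZVP//B3LYP-D3(BJ)/def2-SVP in the gas phase. With zero-point energy included, the calculation places the saddle point at a barrier of 12.4 kcal/mol in electronic energy with zero-point energy above the reactant at its lowest located minimum at ωB97M-V/def2-TZVP//B3LYP-D3(BJ)/def2-SVP in the gas phase. The next kind of energy brings a barrier of 11.7 kcal/mol in enthalpy above the reactant at its lowest located minimum at ωB97M-V/def2-TZVP//B3LYP-D3(BJ)/def2-SVP in the gas phase. Seen as a shift, going from electronic energy to enthalpy at B3LYP-D3(BJ)/def2-SVP in the gas phase lowers the barrier, counted from the reactant at its lowest located minimum, by 1.4 kcal/mol. Free energy comes next, with a barrier of 14.0 kcal/mol in free energy (harmonic, 1 atm) above the reactant at its lowest located minimum at ωB97M-V/def2-TZVP//B3LYP-D3(BJ)/def2-SVP in the gas phase.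

The treatment of low modes after Grimme places the entropy of each vibration between that of a harmonic oscillator and that of a free rotor, the softer vibrations closer to the rotor, while zero-point energy and enthalpy stay harmonic. This treatment yields a barrier of 13.4 kcal/mol in free energy (low modes after Grimme, 1 atm) above the reactant at its lowest located minimum at ωB97M-V/def2-TZVP//B3LYP-D3(BJ)/def2-SVP in the gas phase.

The standard state is the remaining setting. The harmonic treatment then gives a barrier of 14.0 kcal/mol in free energy (harmonic, 1 M) above the reactant at its lowest located minimum at ωB97M-V/def2-TZVP//B3LYP-D3(BJ)/def2-SVP in the gas phase. The treatment of low modes then gives a barrier of 13.4 kcal/mol in free energy (low modes after Grimme, 1 M) above the reactant at its lowest located minimum at ωB97M-V/def2-TZVP//B3LYP-D3(BJ)/def2-SVP in the gas phase.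

From where is the barrier counted? One further zero lies at the end of the path itself, and from there the step shows a barrier of 13.1 kcal/mol in electronic energy above the minimum at the reactant end of the path at ωB97M-V/def2-TZVP//B3LYP-D3(BJ)/def2-SVP in the gas phase.

Where does the step lead? The step has a reaction energy of -53.9 kcal/mol in electronic energy between the minima at the two ends of the path at ωB97M-V/def2-TZVP//B3LYP-D3(BJ)/def2-SVP in the gas phase. The path shows a reaction energy of -41.8 kcal/mol in electronic energy between the minima at the two ends of the path at B3LYP-D3(BJ)/def2-SVP in the gas phase.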